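What sits on the reacting atoms, ahead of any change? The reaction as drawn is `COC(=O)OC[CH2:3][C:9](=O)[CH:1]=[N+:2]=[N-:6]>>COC(=O)OC[CH2:3][CH:1]=[C:9]=O.[N:2]#[N:6]`. C1 carries one hydrogen and the diazo unit of N2 and N6, C9 is the ketone carbon joined to it, and C3 is a methylene on C9, with a second methylene between C3 and the oxygen of the methyl carbonate. Which bonds have to change? C1-N2 breaks, releasing dinitrogen. C3-C9 breaks, C3-C1 forms, and C9-C1 rises to a double bond.

The step drawn here, read from left to right, is a Wolff rearrangement.

What could be expected from the structures alone? The forecaster reasoned that conjugation of C1 with the ketone would hold the reactant comparatively low in energy. It expected the loss of dinitrogen to cost real energy ahead of any payback from the migration. The forecaster judged the carbonate too remote to assist C3. It expected cleavage and shift to run in one motion, and that should keep the barrier below a route through a carbene. For the whole step, the triple bond of dinitrogen and the new double bond of the ketene were expected to pay heavily. The lost conjugation of the reactant should moderate that gain.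

Which number is meant by "the barrier"? Barriers are counted from the reactant at its lowest located minimum; unless something else is named they are given in electronic energy, in the gas phase, at ωB97M-V/def2-TZVP//B3LYP-D3(BJ)/def2-SVP. How high, then, is the saddle point? The calculation gives a 33.0 kcal/mol barrier in electronic energy above the reactant at its lowest located minimum at ωB97M-V/def2-TZVP//B3LYP-D3(BJ)/def2-SVP in the gas phase. The blind forecast of 29.0 kcal/mol for the barrier in electronic energy above the reactant at its lowest located minimum at ωB97M-V/def2-TZVP//B3LYP-D3(BJ)/def2-SVP in the gas phase was 4.0 kcal/mol too low.

That figure is bare electronic energy. What does zero-point motion do to it? The correction leaves a 29.1 kcal/mol barrier in electronic energy with zero-point energy above the reactant at its lowest located minimum at ωB97M-V/def2-TZVP//B3LYP-D3(BJ)/def2-SVP in the gas phase. The enthalpy of activation is the enthalpy of the saddle point minus the enthalpy of the reactant. Next comes a 30.0 kcal/mol barrier in enthalpy above the reactant at its lowest located minimum at ωB97M-V/def2-TZVP//B3LYP-D3(BJ)/def2-SVP in the gas phase. And the free energy? Here the answer is a 26.8 kcal/mol barrier in free energy (harmonic, 1 atm) above the reactant at its lowest located minimum at ωB97M-V/def2-TZVP//B3LYP-D3(BJ)/def2-SVP in the gas phase. Do the low modes matter? Their treatment yields a 27.6 kcal/mol barrier in free energy (low modes after Grimme, 1 atm) above the reactant at its lowest located minimum at ωB97M-V/def2-TZVP//B3LYP-D3(BJ)/def2-SVP in the gas phase. A change of standard state brings a 26.8 kcal/mol barrier in free energy (harmonic, 1 M) above the reactant at its lowest located minimum at ωB97M-V/def2-TZVP//B3LYP-D3(BJ)/def2-SVP in the gas phase, and beside it a 27.6 kcal/mol barrier in free energy (low modes after Grimme, 1 M) above the reactant at its lowest located minimum at ωB97M-V/def2-TZVP//B3LYP-D3(BJ)/def2-SVP in the gas phase.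

Is the height tied to the method? The test keeps the geometries and changes the method. Keeping the structures of the saddle point and of the minima on both sides as B3LYP-D3(BJ)/def2-SVP gave them, the barrier in electronic energy above the reactant at its lowest located minimum in the gas phase is 45.1 kcal/mol at B3LYP-D3(BJ)/def2-SVP, 41.0 kcal/mol at M06-2X/6-31G(d), 37.4 kcal/mol at M06-2X/def2-TZVP and 33.0 kcal/mol at ωB97M-V/def2-TZVP. What is the gap to the method that made the geometries? In electronic energy in the gas phase, the change from B3LYP-D3(BJ)/def2-SVP to M06-2X/6-31G(d)//B3LYP-D3(BJ)/def2-SVP lowers the barrier, counted from the reactant at its lowest located minimum, by 4.0 kcal/mol. Likewise, in electronic energy in the gas phase, the change from B3LYP-D3(BJ)/def2-SVP to M06-2X/def2-TZVP//B3LYP-D3(BJ)/def2-SVP lowers the barrier, counted from the reactant at its lowest located minimum, by 7.7 kcal/mol.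

Does a surrounding medium move the barrier? Four continuum treatments test that. Here going from the gas phase to a conductor-like polarizable continuum model of acetonitrile at B3LYP-D3(BJ)/def2-SVP, in electronic energy, moves the barrier, counted from the reactant at its lowest located minimum, by 0.3 kcal/mol, which counts as about the same, while going from the gas phase to the SMD (solvation model based on density) continuum model of acetonitrile at B3LYP-D3(BJ)/def2-SVP, in electronic energy, raises the barrier, counted from the reactant at its lowest located minimum, by 1.2 kcal/mol. A second solvent repeats the test: going from the gas phase to a conductor-like polarizable continuum model of toluene at B3LYP-D3(BJ)/def2-SVP, in electronic energy, moves the barrier, counted from the reactant at its lowest located minimum, by 0.2 kcal/mol, which counts as about the same, while going from the gas phase to the SMD (solvation model based on density) continuum model of toluene at B3LYP-D3(BJ)/def2-SVP, in electronic energy, raises the barrier, counted from the reactant at its lowest located minimum, by 1.8 kcal/mol.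

Where does the step lead? The calculation reports a -33.8 kcal/mol reaction energy in electronic energy between the minima at the two ends of the path at ωB97M-V/def2-TZVP//B3LYP-D3(BJ)/def2-SVP in the gas phase. Does it matter where the two sides are taken from? Beside it stands a -33.8 kcal/mol reaction energy in electronic energy between the separate, relaxed molecules of the two sides at ωB97M-V/def2-TZVP//B3LYP-D3(BJ)/def2-SVP in the gas phase. And the method of the geometries? It offers a -23.4 kcal/mol reaction energy in electronic energy between the minima at the two ends of the path at B3LYP-D3(BJ)/def2-SVP in the gas phase. The blind forecast of -30.0 kcal/mol for the reaction energy in electronic energy between the separate, relaxed molecules of the two sides at ωB97M-V/def2-TZVP//B3LYP-D3(BJ)/def2-SVP in the gas phase was 3.8 kcal/mol too high.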